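`CCC(CC)c1cc(C)n2c1c(=O)[n:4]([CH2:6]C)[c:3](-[c:2]1[cH:1]cc(OC)c[c:7]1[CH3:5])[n:8]2`

How high is the barrier to turning the aryl ring about C2-C3 in this molecule? The answer begins with the drawing: `CCC(CC)c1cc(C)n2c1c(=O)[n:4]([CH2:6]C)[c:3](-[c:2]1[cH:1]cc(OC)c[c:7]1[CH3:5])[n:8]2`. Start and end carry one and the same drawing, and every bond stays in place throughout the motion. The source of both energies and geometries is the neural network potential OrbMol v2.

First read the bonding. The core is a pair of fused aromatic rings that share a nitrogen and a carbon. One ring holds a methyl group and a carbon bearing a pair of ethyl arms. The other holds a carbonyl group, N4 with its ethyl group, then C3 and N8, and N8 is bonded to the shared nitrogen. C3 holds the benzene ring through C2, and a methoxy group sits opposite C2 on that ring. H5 lies on the methyl group at C7, H6 on the methylene carbon at N4, and H1 on C1.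

What happens here is a biaryl-type turn through the plane. Next to the axis, N4 bears a methylene carbon, N8 is bare, C7 bears a methyl group and C1 bears a hydrogen. Which edge of the benzene ring goes past which nitrogen? In the flat form C7 lines up with N8, and C1 with N4.

Three questions remain open. How far does the ring stand from the plane of the core at each point? Does the axis or the angle at C3 give way during the passage? Which contacts are tightest at the crossing?

The twist about C2-C3 reads 11° at the saddle, against about 80° in the form it leaves and about 75° in the form it reaches. The torsion C7-C2-C3-N4 measures 167° in the transition state. In the form it leaves C2-C3 is 1.49 Å, at the transition state 1.50 Å, in the form it reaches 1.49 Å. The angle C2-C3-N8 reads 114° at the saddle, against 117° in the form it leaves and 116° in the form it reaches. The potential mimics ωB97M-V with def2-TZVPD. Where C7 passes N8, the nearest approach is H5···N8 at 2.42 Å. Where C1 passes N4, the nearest approach is H1···H6 at 1.78 Å.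

The energies complete the answer. The measure is gas-phase electronic energy, from the first minimum, where nothing else is named. The passage crosses a saddle point 15.2 kcal/mol above the start in electronic energy and carries a free energy barrier of 18.4 kcal/mol at 298 K (Grimme's treatment of low modes). The path was followed from one initial conformer. The end minus the start comes to 0.4 kcal/mol in electronic energy, and the two count as level. The free energy of the step at 298 K comes to 1.1 kcal/mol. The passage with C7 facing N4 was not computed.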